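Notes on one step, groups first. In `CCO[c:1]1nc[cH:7][n:9][n:4]1.c1coc([C:8]#[CH:6])c1>>CCO[c:1]1nc[cH:7][cH:6][c:8]1-c1ccco1.[N:9]#[N:4]`, an ethoxy group sits on C1 of the six-membered ring, and C1 has N4 and an unlabelled ring nitrogen as neighbours. C7 carries a hydrogen and has N9 and a ring carbon as neighbours. Two ring atoms lie between C1 and C7 on either way round the ring. Partner A is `CCO[c:1]1nc[cH:7][n:9][n:4]1`, which bears C1, N4, C7 and N9, and partner B is `[CH:6]#[C:8]c1ccco1`, which bears C6 and C8. On partner B, C8 carries the furan ring and C6, the end of the chain, carries a hydrogen.

As drawn, from left to right, this step is a Diels-Alder reaction of a triazine or pyridazine with an alkyne in which dinitrogen leaves in the same kinetic step. From the saddle point the path followed at this level leads down to the aromatic ring and dinitrogen and passes the bicyclic adduct's geometry without stopping at a minimum.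

Reading the drawing: C1-C8 and C7-C6 are the two bonds that form, and C1-N4 and N9-C7 are the two that break. N4 and N9 leave as `N#N`, and the remaining atoms make up `CCO[c:1]1nc[cH:7][cH:6][c:8]1-c1ccco1`, with C8 and C6 now in the ring.

Open questions. C1 has the ethoxy group and C7 a hydrogen, C8 has the furan ring and C6 a hydrogen: do the two new bonds come along evenly? Which of them has come further at the saddle point? How much have the two ring bonds that must break given way by then? Which partner gives electrons, and what does it cost to bend each one into shape?

Start with the distances. The saddle point has C1-C8 at 2.58 Å and C7-C6 at 1.88 Å and C1-N4 at 1.37 Å and N9-C7 at 1.40 Å at the transition state. For comparison, partner A starts with a C1-N4 distance of 1.35 Å at the reactant end of the path and an N9-C7 distance of 1.34 Å.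

A note on terms: charges are IAO charges and bond orders are Wiberg bond orders in the IAO basis, at B3LYP-D3(BJ)/def2-SVP. Of the two new bonds, C7-C6 has covered 37% of the way to its product bond order at the transition state, and C1-C8 has covered 12% of the way to its product bond order. Along the path C7-C6 changes before C1-C8. For the breaking pair, C1-N4 has covered 8% of the way to its product bond order at the transition state, and N9-C7 has covered 20% of the way to its product bond order. Along the path N9-C7 and C1-N4 change together. Between the two nitrogens that leave, the calculation has a bond order of 1.60 for N4-N9 at the transition state.

Where does all this put the saddle point between the two ends? The saddle point is early, and the four forming and breaking bonds have made 19% of their change in bond order on average at the transition state. The path runs in two stages through a single transition state, with no minimum between them.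

Now the electrons. Partner B has given up 0.03 e of charge at the transition state, and partner A has taken up 0.03 e of charge at the transition state. On the orbital side, the gap from the HOMO of partner A to the LUMO of partner B at B3LYP-D3(BJ)/def2-SVP, 5.5 eV, is larger than the gap from the HOMO of partner B to the LUMO of partner A at B3LYP-D3(BJ)/def2-SVP, 4.1 eV.

Next, how high is the climb? Here the level is PBE0-D3(BJ)/def2-SVP//B3LYP-D3(BJ)/def2-SVP in the gas phase, energies are told in free energy (low modes after Grimme, 1 M) and a barrier is measured from the separated molecules, save where something else is named. The calculation gives a barrier that comes to 29.1 kcal/mol in free energy (low modes after Grimme, 1 M) above the separated molecules at PBE0-D3(BJ)/def2-SVP//B3LYP-D3(BJ)/def2-SVP in the gas phase.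

What about the cost of bending each partner into shape? The electronic distortion energy of partner A at B3LYP-D3(BJ)/def2-SVP in the gas phase, 21.6 kcal/mol, is larger than that of partner B, 11.2 kcal/mol. The 21.6 kcal/mol of electronic energy to distort partner A, the 11.2 kcal/mol of electronic energy to distort partner B and the electronic interaction energy of -13.9 kcal/mol between them add up to the barrier of 18.9 kcal/mol in electronic energy above the separated molecules at B3LYP-D3(BJ)/def2-SVP in the gas phase.

And where does the step end? The step closes with a reaction energy that comes to -98.5 kcal/mol in free energy (low modes after Grimme, 1 M) between the separate, relaxed molecules of the two sides at PBE0-D3(BJ)/def2-SVP//B3LYP-D3(BJ)/def2-SVP in the gas phase. With the geometries unchanged, a better level, ωB97M-V/def2-TZVP, gives this step an electronic barrier of 26.7 kcal/mol.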